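`C[C:3]#[N+:8][CH2-:6].COC[N:1]=[CH2:9]>>COC[N:1]1[CH2:6][N:8]=[C:3](C)[CH2:9]1`

`[CH:3]#[N+:8][CH2-:6].COC[N:1]=[CH2:9]>>COC[N:1]1[CH2:6][N:8]=[CH:3][CH2:9]1`

The pair shown is made of two reactions of a single class: from left to right as drawn, a 1,3-dipolar cycloaddition of a nitrile ylide to an imine each time.

One group is changed: the methyl member has a methyl group on C3, and the hydrogen member has a hydrogen there. On the left of each reaction stand two molecules: the nitrile ylide, with C3 triple-bonded to N8, N8 bonded to the methylene carbon C6, and formal charges of plus on N8 and minus on C6; and the imine, with a double bond from N1 to C9 and a methoxymethyl group on N1. On the right stands one molecule, a five-membered ring of N1, C6, N8, C3 and C9, with no formal charges. For both members, C3-C9 and C6-N1 form. C9-N1 drops to a single bond, and the triple bond of the ylide is a double bond on the right. No bond is lost outright. On both sides the changed group sits directly on C3, an atom whose bonds change.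

The reaction energies compared are electronic ones, from the single level B3LYP-D3(BJ)/def2-SVP; one definition serves both members: right-hand side less left-hand side, taken between the separate, relaxed molecules of the two sides; the same structures, those optimised in the gas phase, are used in both media; lower means more negative or less positive, and a lower member is named only where the two differ by more than 1.0 kcal/mol.

The reaction energies in the gas phase are -67.0 kcal/mol (the methyl member) and -65.2 kcal/mol (the hydrogen member); the methyl member's reaction energy is the lower of the two, by 1.8 kcal/mol.

Taken in a conductor-like polarizable continuum model of acetonitrile, the reaction energy is -66.1 kcal/mol in the methyl member's case and -63.7 kcal/mol in the hydrogen member's; the two differ by 2.4 kcal/mol, with the methyl member the lower.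

Run the hydrogen member's reaction forwards and the methyl member's backwards, on paper: the energy of that exchange is the hydrogen member's reaction energy less the methyl member's.

Putting the conductor-like model of acetonitrile in place of the gas phase shifts the methyl member's reaction energy by +0.9 kcal/mol and the hydrogen member's by +1.5 kcal/mol; with its sign, the difference is +1.8 kcal/mol before and +2.4 kcal/mol after the change, 0.6 kcal/mol apart.

For 41 pairs from 41 reactions of the class, a pair's difference changes by a median of 0.4 kcal/mol, against 1.6 kcal/mol for a reaction energy alone, both as sizes; in eight pairs out of ten the change is 0.8 kcal/mol or less; ranking is possible in the gas phase for 35 pairs: in the conductor-like model of acetonitrile the ranking comes out the same in 35, opposite in none, too close to call in none; this pair was itself counted.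

Looking ahead to the next pair of this class, take the difference as it stands in the gas phase and use that value in the conductor-like model of acetonitrile: eight pairs out of ten stay within 0.8 kcal/mol; in 35 of the 35 ranked pairs the lower member stays the same; single reaction energies are shifted at least twice as much, 1.6 kcal/mol against 0.4 kcal/mol in the median; the 0.8 kcal/mol reflects how the differences scatter, not how accurate the continuum model is.

Held against that rule, this pair's difference changes by 0.6 kcal/mol, within the rule's 0.8 kcal/mol; the ranking is the same both times: the methyl member lies lower in the gas phase and in the conductor-like model of acetonitrile.

How often such an estimate holds was counted on some computed cases of the class; for further cases it may hold less often.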